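How high is the barrier of this step, and is there one number that I should quote?

Begin with the bonds that change, in the reaction as drawn: `c1(-c2nc3c(n2C2CC2)cc(F)c(F)c3)c(c(c[n:5]c1)C)C.C[CH2:1][Br:4]>>C1CC1n1c2cc(F)c(cc2nc1-c1c[n+:5]([CH2:1]C)cc(C)c1C)F.[Br-:4]`. N5-C1 forms and C1-Br4 breaks. As drawn, the step is an SN2 attack on an alkyl halide by the ring nitrogen of a pyridine-type ring. C1 is the methylene carbon of the bromoethane, and N5 is the ring nitrogen of the substrate. Both reactants are neutral molecules. In the product N5 carries the ethyl group and a formal positive charge, and Br4 is a bromide ion with a formal negative charge.

Two questions are open. How high does the saddle point stand above the reactants? And does that height remain one number when we change the kind of energy, or the zero of the count?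

We need a convention for the energies. Throughout, the measure is gas-phase electronic energy, from the separate molecules, unless said otherwise. Behind the energies and geometries stands a neural network potential named OrbMol v2. On that convention the calculation yields a barrier that comes to 27.5 kcal/mol in electronic energy above the isolated molecules. The path was traced from a single starting conformer.

Now turn from the bare electronic energy to the free energy. The treatment of low modes after Grimme gives each vibration an entropy between that of a harmonic oscillator and that of a free rotor, the softer the vibration, the closer to the rotor, while zero-point energy and enthalpy stay harmonic. With this treatment, the barrier counted from the separate molecules goes up by 13.2 kcal/mol once free energy (1 atm, 298 K, low modes after Grimme) is used instead of electronic energy. That leaves a barrier that comes to 40.7 kcal/mol in free energy above the isolated molecules.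

What happens to the number if we count from the two partners once they have come together? The same saddle point then has a barrier that comes to 33.2 kcal/mol in electronic energy above the complex of the two partners. Its companion in the other kind of energy is a barrier that comes to 34.3 kcal/mol in free energy above the complex of both partners. As for the gap between the two zeros, the electronic barrier is 5.7 kcal/mol higher from the partners' complex than from the isolated molecules. The potential imitates ωB97M-V/def2-TZVPD.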